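In `[CH2:6]=[NH+:4][CH2-:7]`, N4 bears one hydrogen and a formal positive charge, and it is bonded to two carbons: C6 through a double bond and C7 through a single bond, with the formal negative charge drawn on C7. C6 and C7 each carry two hydrogens and no further group. In `FC(F)(F)c1cccc(C[C:9]#[CH:8])c1`, C8 is the terminal carbon of the triple bond and carries one hydrogen. C9, the inner carbon of that bond, carries a methylene group, and this group joins the alkyne to a benzene ring with a trifluoromethyl group in the meta position.

The reaction as drawn is `[CH2:6]=[NH+:4][CH2-:7].FC(F)(F)c1cccc(C[C:9]#[CH:8])c1>>FC(F)(F)c1cccc(C[C:9]2=[CH:8][CH2:6][NH:4][CH2:7]2)c1`. The step drawn here, read from left to right, is a 1,3-dipolar cycloaddition of an azomethine ylide to an alkyne.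

Two bonds form, C6-C8 and C7-C9, so C6, N4, C7, C9 and C8 close one ring of five atoms. C6-N4 drops to a single bond. C8-C9, a triple bond in the alkyne, is drawn as a double bond in the ring. In that ring N4 keeps its hydrogen and carries no formal charge, C8 keeps its hydrogen, and C9 holds the one substituent, the methylene group with the benzene ring. The benzene ring and the trifluoromethyl group are drawn alike on both sides.

Energies are given in electronic energy at B3LYP-D3(BJ)/def2-SVP in the gas phase and a barrier is counted from the complex of the two partners, unless something else is named. Here by bond order is meant the Wiberg bond order in the IAO basis. The atoms to look at are the two pairs that must meet, C6 with C8 and C7 with C9. The point at 3% of the stretch of the path in which the bonds change has an electronic energy at B3LYP-D3(BJ)/def2-SVP in the gas phase of 3.2 kcal/mol above the complex of the two partners, with 2.82 Å for C6-C8 (bond order 0.07), 2.86 Å for C7-C9 (0.06).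

Where on the stretch does the transition state lie? The transition state comes at 30% of the stretch of the path in which the bonds change. How high does it stand? The calculation gives a 6.0 kcal/mol barrier at B3LYP-D3(BJ)/def2-SVP in the gas phase, in electronic energy, above the complex of the two partners. Beside it stands a 6.4 kcal/mol barrier at ωB97M-V/def2-TZVP//B3LYP-D3(BJ)/def2-SVP in the gas phase, in electronic energy, above the complex of the two partners. How far have the bond changes come there? Judged by how far the bond changes have come at the transition state, 21% on average (under 40% early, over 60% late), the transition state is early; the per cent of the stretch says where it lies on the way, which is another measure. Which of the two new bonds has come further at that structure? C6-C8 and C7-C9 are about equally far along at the transition state.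

Do C6-C8 and C7-C9 change together or one after the other? Along the path C6-C8 and C7-C9 change together. Along the path the bonds change in one stage. Where on the stretch is each new bond half changed? C6-C8 is half changed at 51% of the stretch of the path in which the bonds change, and C7-C9 is half changed at 53% of that stretch.

C6-C8 and C7-C9 are again the bonds to read. The point at 96% of the stretch of the path in which the bonds change has an electronic energy at B3LYP-D3(BJ)/def2-SVP in the gas phase of 60.1 kcal/mol below the complex of the two partners, with 1.66 Å for C6-C8 (bond order 0.95), 1.65 Å for C7-C9 (0.93). At 96% of that stretch the path is not yet at its end: the energy there lies 14.8 kcal/mol above the minimum at the product end of the path. The step has a reaction energy of -74.9 kcal/mol at B3LYP-D3(BJ)/def2-SVP in the gas phase, in electronic energy, between the minima at the two ends of the path.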